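Which bonds change between which labelled atoms in this step, and what sits at those atoms on each side of the arrow? In `c1ccc(CC[CH2:4][N+:6]#[C-:5])cc1>>c1ccc(CC[CH2:4][C:5]#[N:6])cc1`, the left-hand structure has a methylene carbon, C4, at the end of a three-carbon chain, and that carbon carries N6 of the isocyanide group, whose terminal carbon is C5. As drawn, from left to right, this step is a rearrangement of an isocyanide to a nitrile.

The reactant consists of a phenyl ring of six carbons, a chain of three methylene groups and the isocyanide group. The ring bears the chain at one of its carbons, and two methylene groups stand between the ring and C4. C4 has two hydrogens, one bond to its methylene neighbour and one bond to N6. N6 has its bond to C4 and a triple bond to C5, and it carries a formal positive charge. C5 is bonded to N6 alone, bears no hydrogen and carries a formal negative charge. In the drawing, C4, N6 and C5 stand in a row of three atoms, with N6 between the other two.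

Between the two structures, C4-N6 breaks and C4-C5 forms. The triple bond between C5 and N6 is drawn on both sides, and what differs is which of its two atoms is attached to C4. C4 keeps its two hydrogens and its methylene neighbour, and the phenyl ring and the two methylene groups beyond C4 stay as drawn. In the product, C5 bears C4 and N6, N6 is the terminal atom, and both formal charges are gone.

Barriers from the reactant at its lowest located minimum, in electronic energy, in the gas phase, on geometries optimised at B3LYP-D3(BJ)/def2-SVP. This step's barrier is 43.3 kcal/mol at B3LYP-D3(BJ)/def2-SVP and 40.1 kcal/mol at B3LYP-D3(BJ)/def2-TZVP: it moves by -3.2 kcal/mol. Among the 192 steps of its class computed alike the median move is -2.8 kcal/mol; between -3.4 kcal/mol and -2.5 kcal/mol lie eight of ten: this step lies inside that span. A next step of this class computed alike: its barrier at B3LYP-D3(BJ)/def2-SVP plus the class's median, give or take 0.6 kcal/mol, is what to expect at B3LYP-D3(BJ)/def2-TZVP: it held in eight of ten or more of these steps. This step's own sum, 40.5 kcal/mol, misses its barrier at B3LYP-D3(BJ)/def2-TZVP by 0.4 kcal/mol: within the allowance.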